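A forecaster working from the drawing alone could see the structures, the bonds that change, the level and the medium, and no number of the calculation was in view. The reaction as drawn is `C[C@@:1]1([CH:6]=O)[CH:2]=[CH:7][CH:4]=[C:3]1Cl>>C[C:1]1=[C:3](Cl)[CH:4]=[CH:7][C@H:2]1[CH:6]=O`. The step drawn here, read from left to right, is a [1,5]-sigmatropic shift of an acyl group around a cyclopentadiene ring.

The five-membered ring holds C1, C2, C7, C4 and C3. C1 is the saturated ring carbon and bears a methyl group and the formyl group, whose carbon is C6. C3 bears the chlorine. Double bonds as drawn join C2 to C7 and C4 to C3. C6-C1 breaks and C6-C2 forms, so the formyl group moves to the neighbouring ring carbon. In the product C2 is the saturated ring carbon and carries a hydrogen and the formyl group, while C1 keeps the methyl group. C1-C3 rises to a double bond and C7-C4 rises to a double bond, while C2-C7 drops to a single bond and C4-C3 drops to a single bond.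

The forecaster reasoned that an acyl group would be among the best migrators here. It reasoned that the carbonyl pi system could accept electron density from the diene in a bridged transition state. The carbonyl carbon was expected to sit roughly symmetrically between C1 and C2 and to bond to both at once. That bridging should bring the barrier well below what a methyl group or a hydrogen would need on the same ring. The substituents were expected to help a little. Placing the methyl group and the chlorine on doubly bonded carbons of a conjugated diene should make the step somewhat exothermic. The forecaster reasoned that a downhill step would shift the transition state slightly toward the reactant side. C6-C1 should then be a bit shorter than C6-C2, and that gap should stay small. The forecaster judged the bridged acyl geometry to be near-symmetric by its nature. It concluded that the transition state would be central, with both bonds stretched well beyond a normal single bond.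

The calculation opens with the height of the step, and energies are given in electronic energy at ωB97M-V/def2-TZVP//B3LYP-D3(BJ)/def2-SVP in the gas phase, unless something else is named, and a barrier is counted from the minimum at the reactant end of the path. The computed profile has a barrier in electronic energy above the minimum at the reactant end of the path at ωB97M-V/def2-TZVP//B3LYP-D3(BJ)/def2-SVP in the gas phase that comes to 14.9 kcal/mol. The blind forecast of 19.0 kcal/mol for the barrier in electronic energy above the minimum at the reactant end of the path at ωB97M-V/def2-TZVP//B3LYP-D3(BJ)/def2-SVP in the gas phase came out 4.1 kcal/mol too high. Next comes a -1.6 kcal/mol reaction energy in electronic energy between the minima at the two ends of the path at ωB97M-V/def2-TZVP//B3LYP-D3(BJ)/def2-SVP in the gas phase.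

The geometry of the breaking bond is the next question. The optimised structures have C6-C1 measuring 1.55 Å at the reactant end of the path and C6-C1 measuring 1.85 Å at the transition state. The forecast of 2.05 Å for C6-C1 came out 0.20 Å too long. The forming bond reaches C6-C2 measuring 1.53 Å at the product end of the path, and the saddle point has C6-C2 measuring 1.86 Å at the transition state. The forecast of 2.18 Å for C6-C2 came out 0.32 Å too long.

Lengths give the geometry, and the electrons give a second view of the same structures, where the bond orders are of Wiberg's kind, in the IAO basis and the charges are IAO charges, at B3LYP-D3(BJ)/def2-SVP. The two bonds to the moving carbon show a C6-C2 bond order of 0.46 at the transition state and a C6-C1 bond order of 0.45. Around the ring, the saddle point has a C1-C3 bond order of 1.25 and a C7-C4 bond order of 1.43. Two other ring bonds stand at a C2-C7 bond order of 1.32 and a C4-C3 bond order of 1.40. Among the charges, the moving carbon appears as C6 with a charge of 0.27 e at the reactant end of the path and C6 with a charge of 0.27 e at the transition state. The ring carbon it leaves appears as C1 with a charge of -0.02 e at the reactant end of the path and C1 with a charge of 0.00 e at the transition state. The ring carbon it reaches appears as C2 with a charge of -0.15 e at the reactant end of the path and C2 with a charge of -0.15 e at the transition state.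

What remains is the course of the shift. Along the path the bonds change in one stage. Along the path C6-C1 and C6-C2 change together. How far has each bond come at the saddle point? C6-C2 has covered 47% of the way to its product bond order at the transition state, and C6-C1 has covered 51% of the way to its product bond order. On average the two forming and breaking bonds stand at 49% of their change in bond order. At the transition state, C6-C1 and C6-C2 are about equally far along. As to the place of the saddle point on the path, the blind forecast that the transition state would be central holds: the transition state is central.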